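A: Start with what sits on the reacting atoms in `FC(F)(F)O[C@@H:6]([CH:7]=[CH2:8])[O:4][C:2](C(F)(F)F)=[NH:3]>>FC(F)(F)O/[CH:6]=[CH:7]/[CH2:8][NH:3][C:2](C(F)(F)F)=[O:4]`. On the left, C6 carries a trifluoromethoxy group and O4, and it is joined to C7, whose double bond runs to the terminal C8. O4 leads on to C2, which carries a trifluoromethyl group and a double bond to N3, and N3 bears one hydrogen.

B: And on the right?

A: The trifluoromethoxy group stays on C6 and the trifluoromethyl group stays on C2. N3 now sits on C8, and O4 has left C6.

B: Then which bonds have to change as drawn?

A: N3-C8 forms and O4-C6 breaks. C2-O4 rises to a double bond, and C6-C7 rises to a double bond. N3-C2 drops to a single bond, and C7-C8 drops to a single bond.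

B: The step drawn here, read from left to right, is a [3,3]-sigmatropic rearrangement of an allylic imidate to an amide (the Overman type).

A: At the saddle point the reacting atoms form a ring of six atoms, in a chair. That saddle point and the minima on both sides were optimised at B3LYP-D3(BJ)/def2-SVP, and every other level is a single point on those geometries.

B: Two questions are open, then. What barrier does each level give, and how far does each stand from the level of the geometry? Begin with the height at that level.

A: Here the level is B3LYP-D3(BJ)/def2-SVP in the gas phase, energies are told in electronic energy and a barrier is measured from the reactant at its lowest located minimum, save where something else is named. The calculation arrives at a barrier that comes to 33.1 kcal/mol in electronic energy above the reactant at its lowest located minimum at B3LYP-D3(BJ)/def2-SVP in the gas phase.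

B: Now the single points, one functional after another. What comes out with the second functional on the same basis set?

A: That single point yields a barrier that comes to 36.5 kcal/mol in electronic energy above the reactant at its lowest located minimum at PBE0-D3(BJ)/def2-SVP//B3LYP-D3(BJ)/def2-SVP in the gas phase.

B: And that functional with the other basis set?

A: Here the calculation has a barrier that comes to 34.4 kcal/mol in electronic energy above the reactant at its lowest located minimum at PBE0-D3(BJ)/def2-TZVP//B3LYP-D3(BJ)/def2-SVP in the gas phase.

B: Which leaves the remaining functional.

A: Its single point gives a barrier that comes to 37.7 kcal/mol in electronic energy above the reactant at its lowest located minimum at ωB97M-V/def2-TZVP//B3LYP-D3(BJ)/def2-SVP in the gas phase.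

B: What about the two ends of the path, the product against the reactant, in the same order?

A: The optimised minima give a reaction energy that comes to -16.1 kcal/mol in electronic energy between the reactant and the product, each at its lowest located minimum at B3LYP-D3(BJ)/def2-SVP in the gas phase. Next comes a reaction energy that comes to -17.6 kcal/mol in electronic energy between the reactant and the product, each at its lowest located minimum at PBE0-D3(BJ)/def2-SVP//B3LYP-D3(BJ)/def2-SVP in the gas phase. The other basis set brings a reaction energy that comes to -17.1 kcal/mol in electronic energy between the reactant and the product, each at its lowest located minimum at PBE0-D3(BJ)/def2-TZVP//B3LYP-D3(BJ)/def2-SVP in the gas phase. The remaining single point brings a reaction energy that comes to -13.4 kcal/mol in electronic energy between the reactant and the product, each at its lowest located minimum at ωB97M-V/def2-TZVP//B3LYP-D3(BJ)/def2-SVP in the gas phase.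

B: Back to the barrier, then, and the second question. How far does the second functional on the same basis set stand from the level of the geometry?

A: From B3LYP-D3(BJ)/def2-SVP to PBE0-D3(BJ)/def2-SVP//B3LYP-D3(BJ)/def2-SVP the barrier, counted from the reactant at its lowest located minimum, rises by 3.4 kcal/mol; both barriers are in electronic energy in the gas phase.

B: And with the other basis set?

A: From B3LYP-D3(BJ)/def2-SVP to PBE0-D3(BJ)/def2-TZVP//B3LYP-D3(BJ)/def2-SVP the barrier, counted from the reactant at its lowest located minimum, rises by 1.3 kcal/mol; both barriers are in electronic energy in the gas phase.

B: And the remaining functional?

A: From B3LYP-D3(BJ)/def2-SVP to ωB97M-V/def2-TZVP//B3LYP-D3(BJ)/def2-SVP the barrier, counted from the reactant at its lowest located minimum, rises by 4.6 kcal/mol; both barriers are in electronic energy in the gas phase.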